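`C[C:4](=[O:3])[O:6][CH2:2][CH2:8]CCl>>C[C:4]([OH:3])=[O:6].ClC[CH:8]=[CH2:2]`

`C=C[CH2:8][CH2:2][O:6][C:4](C)=[O:3]>>C=C[CH:8]=[CH2:2].C[C:4](=[O:6])[OH:3]`

As drawn, from left to right, either reaction is an ester pyrolysis (syn elimination of an acid from a carboxylic or carbonic ester).

Both the 3-chloropropyl member and the but-3-enyl member start from an acetate ester, in which the carbonyl carbon C4 carries a methyl group, the carbonyl oxygen O3 and the ester oxygen O6, and O6 is bonded to the methylene carbon C2. C2 is bonded in turn to C8, which bears the hydrogen H8. In each reaction the H8-O3 bond forms, while the H8-C8 and C2-O6 bonds break. C8-C2 rises to a double bond, O6-C4 rises to a double bond, and C4-O3 drops to a single bond. The one group that is changed sits on C8, an atom that loses a bond: a chloromethyl group in the 3-chloropropyl member, a vinyl group in the but-3-enyl member. The products are acetic acid with allyl chloride from the 3-chloropropyl member and acetic acid with butadiene from the but-3-enyl member.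

Which barrier is the lower is said only for gaps over 1.0 kcal/mol; for either member a barrier is the height above the reactant at its lowest located minimum; each structure is the one optimised in the gas phase, with the solvent model added by a single-point calculation; all barriers here are electronic energies from one level, B3LYP-D3(BJ)/def2-SVP. In the gas phase the barrier is 48.5 kcal/mol for the 3-chloropropyl member and 45.3 kcal/mol for the but-3-enyl member; between the two lies a gap of 3.2 kcal/mol, the but-3-enyl member being the lower. The 3-chloropropyl member comes to a barrier of 48.5 kcal/mol in a conductor-like polarizable continuum model of acetonitrile, the but-3-enyl member to one of 45.4 kcal/mol, a gap of 3.1 kcal/mol with the but-3-enyl member as the lower. Between the gas phase and the conductor-like model of acetonitrile the two barriers move by 0.0 kcal/mol (the 3-chloropropyl member) and +0.1 kcal/mol (the but-3-enyl member): the gap (the but-3-enyl member's barrier less the 3-chloropropyl member's) goes from -3.2 kcal/mol to -3.1 kcal/mol and so moves by 0.1 kcal/mol. Among 157 counted pairs that 169 reactions of the class form, the sizes of the moves have these medians: 0.6 kcal/mol for a barrier, 0.6 kcal/mol for a gap; for eight of ten gaps the move is 1.4 kcal/mol or less; counted over the 105 pairs whose gap is called in the gas phase: the same order in the conductor-like model of acetonitrile in 99, the other order in none, too close to call in 6; this pair is one of those counted. With a further pair of the class in view, take the gap in the gas phase as the estimate of the gap in the conductor-like model of acetonitrile, usually to within 1.4 kcal/mol; a barrier by itself moves by 0.6 kcal/mol in the median, no further than a gap (0.6 kcal/mol); how true the continuum model is lies outside these numbers. With 0.1 kcal/mol, the move of this pair's gap lies within the allowance of 1.4 kcal/mol; the order of the two holds, with the but-3-enyl member the lower in the gas phase as in the conductor-like model of acetonitrile.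

How often such an estimate holds was counted on some computed cases of the class; for further cases it may hold less often.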